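What could the forecaster see? It had the structures, the bonds that change, the level, the medium and the question asked, and not one number of the calculation. It had this reaction in front of it: `CC(C)/[CH:6]=[N+:9](\C)[CH2-:2].C[C:7]#[CH:4]>>CC(C)[C@@H:6]1[N:9](C)[CH2:2][CH:4]=[C:7]1C`.

The step drawn here, read from left to right, is a 1,3-dipolar cycloaddition of an azomethine ylide to an alkyne.

Partner A is `[CH2-:2]/[N+:9](C)=[CH:6]/C(C)C`, which bears C2, C6 and N9, and partner B is `[CH:4]#[C:7]C`, which bears C4 and C7.

Read the drawing with me. N9 carries the positive formal charge, C2 is a methylene end with the negative formal charge, and C6 bears the isopropyl group. C4 is the terminal carbon of the triple bond, and C7 bears the methyl group. Two bonds form, C6-C7 and C2-C4, the C6-N9 double bond drops to a single bond, and the product is a ring of five atoms with a double bond between C4 and C7.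

What would you reason from that alone? The forecaster reasoned that a dipole with no stabilizing group was a high-energy partner. The forecaster expected a strongly exothermic step, and it reasoned that such a step should have an early transition state with long forming bonds. The forecaster argued that the methylene end C2 would be the more nucleophilic terminus and would pair readily with C4. It expected the pairing of C6 with C7 to be the weaker one electronically. C2-C4 should therefore be clearly shorter than C6-C7 at the transition state, the forecaster concluded. For the height of the barrier, the forecaster reasoned from an unstabilized dipole and an unactivated alkyne, and it guessed one definite value above the complex.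

Now the calculation. Here the level is ωB97M-V/def2-TZVP//B3LYP-D3(BJ)/def2-SVP in the gas phase, energies are told in free energy (low modes after Grimme, 1 M) and a barrier is measured from the complex of the two partners, save where something else is named. What does the path look like? The path has a single stage.

How high is the climb? The calculation gives a barrier that comes to 9.3 kcal/mol in free energy (low modes after Grimme, 1 M) above the complex of the two partners at ωB97M-V/def2-TZVP//B3LYP-D3(BJ)/def2-SVP in the gas phase. The blind forecast of 16.0 kcal/mol for the barrier in free energy (low modes after Grimme, 1 M) above the complex of the two partners at ωB97M-V/def2-TZVP//B3LYP-D3(BJ)/def2-SVP in the gas phase lies 6.7 kcal/mol over the calculated value.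

What does the approach cost each partner? The electronic distortion energy of partner B at B3LYP-D3(BJ)/def2-SVP in the gas phase, 6.1 kcal/mol, is larger than that of partner A, 4.2 kcal/mol. Against that cost stands an electronic interaction energy of -11.4 kcal/mol between the two distorted partners at the transition state at B3LYP-D3(BJ)/def2-SVP in the gas phase. Which pairing of frontier orbitals is the closer one? The gap from the HOMO of partner B to the LUMO of partner A at B3LYP-D3(BJ)/def2-SVP, 7.3 eV, is larger than the gap from the HOMO of partner A to the LUMO of partner B at B3LYP-D3(BJ)/def2-SVP, 5.3 eV. And the overall energy change? The path carries a -69.7 kcal/mol reaction energy in free energy (low modes after Grimme, 1 M) between the minima at the two ends of the path at ωB97M-V/def2-TZVP//B3LYP-D3(BJ)/def2-SVP in the gas phase.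

Let us turn to the geometry of the saddle point. Take C6-C7: the ring closes with a C6-C7 distance of 1.54 Å at the product end of the path, and the optimised structure has a C6-C7 distance of 2.67 Å at the transition state. The forecast of 2.50 Å for C6-C7 is 0.17 Å shorter than the calculated value.

Now C2-C4: the path finishes with a C2-C4 distance of 1.51 Å at the product end of the path, and the saddle point has a C2-C4 distance of 2.47 Å at the transition state. The forecast of 2.22 Å for C2-C4 is 0.25 Å shorter than the calculated value. Set side by side, C6-C7 at the transition state, 2.67 Å, is longer than C2-C4, 2.47 Å.

Turn next to the electrons. The bond orders are of Wiberg's kind, in the IAO basis and the charges are IAO charges, at B3LYP-D3(BJ)/def2-SVP. Charge moves between the partners: partner A has given up 0.12 e of charge at the transition state, and partner B has taken up 0.12 e of charge at the transition state.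

How far have the new bonds come? The bond order of C6-C7 at the transition state, 0.17, and that of C2-C4, 0.21, are about the same. In terms of the whole change, C6-C7 has covered 17% of the way to its product bond order at the transition state, and C2-C4 has covered 19% of the way to its product bond order. The two bonds share a synchronicity of 0.95 at the transition state. On average the two forming bonds stand at 18% of their change in bond order at the transition state. The blind forecast that the transition state would be early holds: this is an early transition state.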